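Start with the alkene, `C[C:6]([N+](=O)[O-])=[CH2:1]`. All its substituents sit at one end: C6 carries a nitro group and a methyl group, and C1 at the other end is a plain methylene with two hydrogens. The partner, `[CH:3]#[N+:5][CH2-:8]`, carries hydrogens and nothing else. Its chain has three heavy atoms: C3 with one hydrogen, N5 in the middle with a formal positive charge, and C8, a methylene carbon with a formal negative charge. As drawn, a triple bond joins C3 to N5 and a single bond joins N5 to C8. So the chain offers two ends, C3 and C8, and the alkene offers two ends, C1 and C6.

Written out with labels, the step is `[CH:3]#[N+:5][CH2-:8].C[C:6]([N+](=O)[O-])=[CH2:1]>>C[C@:6]1([N+](=O)[O-])[CH2:8][N:5]=[CH:3][CH2:1]1`. Two bonds form between the molecules. C3-C1 forms, joining the hydrogen-bearing end of the chain to the plain methylene of the alkene. C8-C6 forms, joining the methylene end of the chain to the carbon that holds the nitro and methyl groups. In the same step C1-C6 drops to a single bond. Every atom of both molecules ends up in the product.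

The product, `C[C@:6]1([N+](=O)[O-])[CH2:8][N:5]=[CH:3][CH2:1]1`, is a five-membered ring of four carbons and one nitrogen. Going round it from C6, the ring runs through C8, N5, C3 and C1, and back to C6. C6 keeps the nitro group and the methyl group and is now a stereocentre, with C8 and C1 as its two ring neighbours. C8 and C1 are ring methylenes, each with two hydrogens. C3 keeps its one hydrogen and is tied to N5 by a double bond as drawn, and the ring nitrogen carries no formal charge.

This reaction's class has a card, which rests on 30 reactions of our own computing; each is, as drawn, a 1,3-dipolar cycloaddition of a nitrile ylide to an alkene, and has a path that joins its two ends; all of them are computed here along the path that bonds the substituted carbon of the alkene to the ylide carbon of the dipole, and pair a nitrile ylide with a 1,1-disubstituted alkene or a monosubstituted alkene. At ωB97M-V/def2-TZVP//B3LYP-D3(BJ)/def2-SVP in the gas phase, all energies are electronic; a barrier counts from the separated molecules. The card's median barrier is 5.5 kcal/mol, and eight of ten of its barriers lie between -1.1 kcal/mol and 11.5 kcal/mol. The card's test on itself: each member is left out in turn and given the median of the others; the mean absolute error is 4.8 kcal/mol, and 17% of the estimates lie within two kcal/mol. Made without this reaction, the estimate is 6.0 kcal/mol. Its calculated barrier is 0.8 kcal/mol. Among the card's barriers this one lies inside the span that holds eight of ten. The estimate missed by 5.2 kcal/mol, too high; that is about as large as the card's mean error of 4.8 kcal/mol. At the saddle point, C3-C1 measures 2.30 Å to 2.39 Å in eight of ten of the card's reactions, 2.34 Å by the card's estimate and 2.26 Å in the calculation; C8-C6 measures 2.47 Å to 2.79 Å in eight of ten of the card's reactions, 2.57 Å by the card's estimate and 2.76 Å in the calculation. As judged by how far its bonds have changed, the saddle point is early.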